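A: Let us begin with the groups next to the metal, in this step: `N[C@H](C(=O)N1CC[C@H]1[C:2](c1nccs1)=[O:6])C1CCCCC1.[RuH:5]<-1<-2<-3<-4<-5<-6(<-[cH]7[c]1(C)[cH]2[c]5(C)[cH]4[c]73C)[O]CC[NH:4]6C>>N[C@H](C(=O)N1CC[C@H]1[C@@H:2](c1nccs1)[OH:6])C1CCCCC1.[Ru:5]<-1<-2<-3<-4<-56(<-[cH]7[c]5([cH]1[c]4([cH]2[c]37C)C)C)[N:4](C)CC[O]6`

B: At the start Ru5 carries mesitylene and an amino alkoxide. H5 sits on Ru5 as well, and H4 sits on N4, which also bears a methyl group. The alkoxide oxygen and N4 form a five-membered ring with Ru5.

A: Arrows in the drawing mark ligand atoms that lend electrons to the metal, and arrows from neighbouring carbons stand for one side-on hold. What does the other molecule bring?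

B: A ketone, with O6 on C2. That carbon bears a thiazole ring and a four-membered nitrogen ring, and the ring nitrogen carries an amide of an amino acid with a cyclohexyl group.

A: What kind of step is this?

B: As drawn, the step is a transfer of two hydrogens, one from ruthenium and one from nitrogen, to a carbonyl group. As the drawing has it, C2-H5 and O6-H4 form, and Ru5-H5 and N4-H4 break. The geometries and energies come from the neural network potential OrbMol v2.

A: And the drawn end?

B: C2 now carries an alcohol group beside the thiazole ring, and the drawing fixes its configuration. N4 keeps its methyl group and its bond to Ru5. The amide and the amino group stay as they were.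

A: Do the partners stay together at both ends?

B: At the start and at the end the two molecules lie together as a single complex. This is one step of the cycle, from a complex taken as already formed.

A: Do both hydrogens travel at once?

B: The saddle point belongs to the move of the hydride, with the proton still on nitrogen. A stop on the way, at an ion pair in which only the hydride has moved, is not ruled out by this method, and it would mean a second saddle point.

A: What can we say of the shape at the start and at the end?

B: No bond lengths are given for the start and the end, as too few were checked.

A: What does the saddle point look like, then?

B: Ru5-H5 is 1.69 Å at the saddle. C2-H5 is 1.54 Å in the transition state. N4-H4 is 1.03 Å at the transition state. At the saddle point O6-H4 reads 1.81 Å. The angle Ru5-H5-C2 is 148° in the transition state, and the angle N4-H4-O6 is 155° in the transition structure. O6-C2 is 1.25 Å at the saddle. At the transition state Ru5-N4 is 2.18 Å.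

A: And what about the energies?

B: OrbMol v2 was fitted to ωB97M-V/def2-TZVPD, and a small network trained at that level on similar steps corrected its electronic energies. The electronic energies include no zero-point energy, and a hydrogen moves in this step. Barriers are counted from the starting minimum, in gas-phase electronic energy. The step has to cross a barrier of 2.8 kcal/mol. The start is one located arrangement of the partners, in one conformer, which need not be the lowest. The same saddle point gives 10.7 kcal/mol for the reverse step. The step ends 7.9 kcal/mol below its start.

A: How firmly can we hold those barriers?

B: In one direction, forward or back, the barrier lies near the error of the method.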